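Let us begin with what stands on the board, `CCC[C:9]1=[CH:6][C@:8](C)([C:5](C)=O)[CH:3]=[CH:7]1`. It is a ring of five carbons. Going round it we meet C8, C3, C7, C9 and C6. C8 is the one saturated ring carbon, and it bears a methyl group and an acetyl group whose carbonyl carbon we call C5. C3 and C6 flank C8, and each carries one hydrogen. C7 carries a hydrogen too, and C9 carries the propyl group. One double bond joins C3 and C7, the other joins C6 and C9. So C6 sits right next to the propyl-bearing carbon, while C3 is two bonds away from it, through C7.

The acetyl group can leave C8 for either neighbour. One way is the shift towards the group, `CCC[C:9]1=[CH:6][C@:8](C)([C:5](C)=O)[CH:3]=[CH:7]1>>CCC[C:9]1=[CH:7][CH:3]=[C:8](C)[C@H:6]1[C:5](C)=O`. Here C5-C6 forms and C5-C8 breaks. In the ring, C6-C9 drops to a single bond and C7-C3 drops to a single bond, while C8-C3 rises to a double bond and C9-C7 rises to a double bond. The acetyl group ends up on C6, beside C9, and the methyl group stays on C8.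

The other way is the shift to the remote carbon, `CCC[C:9]1=[CH:6][C@@:8](C)([C:5](C)=O)[CH:3]=[CH:7]1>>CCC[C:9]1=[CH:7][C@H:3]([C:5](C)=O)[C:8](C)=[CH:6]1`. Here C5-C3 forms and C5-C8 breaks. C3-C7 drops to a single bond and C9-C6 drops to a single bond, while C8-C6 rises to a double bond and C7-C9 rises to a double bond. The acetyl group ends up on C3, between C8 and C7. The reactant drawn for this path is the mirror image of the one drawn for the first, but either enantiomer can take either path. Both paths break the same bond, and they part only at the carbon that receives the group.

From the structures alone one would look to the propyl group to tell the two apart. The forecaster reasoned that the propyl group on C9 would stand right beside the landing site at C6 and get in the way of the bridging acyl carbon. Although the methyl group on C8 stands beside both landing sites, the forecaster argued, mistakenly, that the acetyl group arriving at C3 would meet only hydrogen neighbours. The forecaster judged that this would outweigh any weak electronic effect of the propyl group. The forecaster expected that the shift to the remote carbon would have the lower barrier.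

Here the level is ωB97M-V/def2-TZVP//B3LYP-D3(BJ)/def2-SVP in the gas phase, energies are told in electronic energy and a barrier is measured from the reactant at its lowest located minimum, save where something else is named. On the two saddle points, the blind forecast that the shift to the remote carbon path would have the lower barrier does not hold: the barrier in electronic energy above the reactant at its lowest located minimum at ωB97M-V/def2-TZVP//B3LYP-D3(BJ)/def2-SVP in the gas phase on the shift towards the group path, 29.5 kcal/mol, and that on the shift to the remote carbon path, 29.5 kcal/mol, are about the same. Put as one gap, the barrier in electronic energy above the reactant at its lowest located minimum at ωB97M-V/def2-TZVP//B3LYP-D3(BJ)/def2-SVP in the gas phase of the shift to the remote carbon path and that of the shift towards the group path lie 0.0 kcal/mol apart, which counts as about the same. The shift to the remote carbon path and the shift towards the group path lie too close to name a winner.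

Now let us look inside the two saddle points. Bond orders are Wiberg bond orders in the IAO basis and charges are IAO charges, at B3LYP-D3(BJ)/def2-SVP. We watch the bond that is being made on each path. Here C5-C6 has covered 43% of the way to its product bond order at the transition state of the shift towards the group path, and C5-C3 has covered 42% of the way to its product bond order at the transition state of the shift to the remote carbon path. The transition state is central in both paths. Turning to the carbon that travels and the carbon it leaves, the two paths are about the same in the share of its change in bond order that C5-C8 has made, the charge on C5 and the charge on C8, all at the transition state. That leaves the carbon that receives the acetyl group. The calculation shows -0.18 e on C6 at the transition state of the shift towards the group path, and beside it stands -0.16 e on C3 at the transition state of the shift to the remote carbon path.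

Next we walk on to the products, `CCCC1=CC=C(C)[C@H]1C(C)=O` and `CCCC1=C[C@H](C(C)=O)C(C)=C1`. Each ring again holds two double bonds, with the acetyl group on a saturated ring carbon that carries one hydrogen, and the methyl group now stands on a doubly bonded ring carbon. For the overall step, the reaction energy in electronic energy between the reactant and the product, each at its lowest located minimum at ωB97M-V/def2-TZVP//B3LYP-D3(BJ)/def2-SVP in the gas phase on the shift towards the group path, -1.9 kcal/mol, and that on the shift to the remote carbon path, -2.5 kcal/mol, are about the same. Back at the two barriers, the barrier in electronic energy above the reactant at its lowest located minimum at B3LYP-D3(BJ)/def2-SVP in the gas phase on the shift towards the group path, 25.7 kcal/mol, and that on the shift to the remote carbon path, 25.8 kcal/mol, are about the same.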